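We start with what the forecaster could see, and what it could not. It could see the two drawn structures and the bonds that change, and it could see no number of the calculation. So let us put the step on the board as it was handed over: `COCC[S:5]C.C=CC[CH2:7][Br:9]>>C=CC[CH2:7][S@@+:5](C)CCOC.[Br-:9]`. The step drawn here, read from left to right, is a bimolecular alkylation of a sulfide by an alkyl halide to a sulfonium salt. Partner A is `COCC[S:5]C`, which bears S5, and partner B is `C=CC[CH2:7][Br:9]`, which bears C7 and Br9.

Let us read the drawing slowly. On the left we have two neutral molecules. S5 carries a methyl group and a methoxyethyl group, and the oxygen of that group stands two carbons away from S5. C7 is a methylene carbon that bears Br9 and a chain ending in a terminal alkene. On the right we have a cation with three carbons on S5, and a bromide anion. S5-C7 forms and C7-Br9 breaks.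

Now we follow the forecaster through these structures. The forecaster reasoned that C7 would be easy to reach as a primary carbon. It thought the unsaturated chain would act as an ordinary alkyl group. It judged that the ether oxygen would stay out of the reaction. The forecaster assumed that S5 would be a soft sulfur of moderate nucleophilicity. It expected bromide to be a good leaving group with a long and weak bond to C7. The forecaster reasoned that a neutral sulfur should be a weaker nucleophile than an anion, and that the barrier should include the entropic tightening of the complex. It inferred a value for the barrier in free energy above the complex. It pictured a transition state with a length of its own for S5-C7 and another for C7-Br9. It reasoned that C7-Br9 would be stretched by a moderate fraction and that S5-C7 would still be long. The forecaster concluded that the position would be central.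

Now we turn to the calculation, and we begin with the shape of the path. The path runs in one stage. On that path we look at the bond that must break, and the optimised structures give a C7-Br9 distance of 2.00 Å at the reactant end of the path and a C7-Br9 distance of 2.57 Å at the transition state. For this bond, the forecast of 2.45 Å for C7-Br9 was 0.12 Å too short, which counts as a hit. Turning to the new bond at the same saddle point, we find an S5-C7 distance of 2.53 Å. The forecast of 2.45 Å for S5-C7 was 0.08 Å too short, which counts as a hit. The three reacting atoms make an angle S5-C7-Br9 of 160° at the transition state. Once the step is complete, the calculation has an S5-C7 distance of 1.84 Å at the product end of the path.

Lengths alone leave us short of a measure, so we write one on the board: by bond order is meant the Wiberg bond order in the IAO basis, by charge the IAO charge, at B3LYP-D3(BJ)/ma-def2-SVP (with p functions on hydrogen). How far has each bond come? The saddle point carries S5-C7 with a bond order of 0.37 at the transition state and C7-Br9 with a bond order of 0.43. S5-C7 has made 38% of its change in bond order, and C7-Br9 has made 56% of its change in bond order. On average the two forming and breaking bonds stand at 47% of their change in bond order, and the calculation reports a synchronicity of 0.82 at the transition state. The blind forecast that the transition state would be central holds: the saddle point is central.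

Where does the charge sit along the way? For the sulfur we write down a charge of 0.02 e on S5 at the reactant end of the path and a charge of 0.24 e on S5 at the transition state. For the halogen we write down a charge of -0.15 e on Br9 at the reactant end of the path and a charge of -0.65 e on Br9 at the transition state. Counted over whole molecules, partner A has given up 0.30 e of charge at the transition state, and partner B has taken up 0.30 e of charge at the transition state.

Next we take the frontier orbitals of the two partners. The gap from the HOMO of partner B to the LUMO of partner A at B3LYP-D3(BJ)/ma-def2-SVP (with p functions on hydrogen), 7.7 eV, is larger than the gap from the HOMO of partner A to the LUMO of partner B at B3LYP-D3(BJ)/ma-def2-SVP (with p functions on hydrogen), 5.7 eV.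

That leaves the energies, which we have kept for the end of the board. Energies are given in free energy (low modes after Grimme, 1 M) at ωB97M-V/def2-TZVP//B3LYP-D3(BJ)/ma-def2-SVP (with p functions on hydrogen) in a conductor-like polarizable continuum model of acetonitrile, unless something else is named, and a barrier is counted from the complex of the two partners; the geometries were optimised in that medium too. What does reaching the saddle point cost each partner? The electronic distortion energy of partner A at B3LYP-D3(BJ)/ma-def2-SVP (with p functions on hydrogen) in a conductor-like polarizable continuum model of acetonitrile, 0.3 kcal/mol, is smaller than that of partner B, 23.1 kcal/mol. Against that stands an electronic interaction energy of -12.6 kcal/mol between the two distorted partners at the transition state at B3LYP-D3(BJ)/ma-def2-SVP (with p functions on hydrogen) in a conductor-like polarizable continuum model of acetonitrile. For the same saddle point, the calculation also offers a barrier in electronic energy above the separated molecules at B3LYP-D3(BJ)/ma-def2-SVP (with p functions on hydrogen) in a conductor-like polarizable continuum model of acetonitrile that comes to 10.9 kcal/mol. Across the whole path we note a reaction energy in free energy (low modes after Grimme, 1 M) between the minima at the two ends of the path at ωB97M-V/def2-TZVP//B3LYP-D3(BJ)/ma-def2-SVP (with p functions on hydrogen) in a conductor-like polarizable continuum model of acetonitrile that comes to -6.9 kcal/mol. The climb of the step comes out as a barrier in free energy (low modes after Grimme, 1 M) above the complex of the two partners at ωB97M-V/def2-TZVP//B3LYP-D3(BJ)/ma-def2-SVP (with p functions on hydrogen) in a conductor-like polarizable continuum model of acetonitrile that comes to 21.6 kcal/mol. The blind forecast of 22.0 kcal/mol for the barrier in free energy (low modes after Grimme, 1 M) above the complex of the two partners at ωB97M-V/def2-TZVP//B3LYP-D3(BJ)/ma-def2-SVP (with p functions on hydrogen) in a conductor-like polarizable continuum model of acetonitrile was 0.4 kcal/mol too high, which counts as a hit.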